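The 4-chlorophenyl member: `C/[N+:7]([O-:2])=[CH:5]/c1ccc(Cl)cc1.[CH:1]#[CH:6]>>C[N:7]1[O:2][CH:6]=[CH:1][C@@H:5]1c1ccc(Cl)cc1`

The methyl member: `C/[CH:5]=[N+:7](/C)[O-:2].[CH:1]#[CH:6]>>C[C@@H:5]1[N:7](C)[O:2][CH:6]=[CH:1]1`

One class holds both reactions shown: taken from left to right as drawn, either one is a 1,3-dipolar cycloaddition of a nitrone to an alkyne.

Both reactions have the same alkyne on the left, acetylene, with C1 and C6 as its two carbons, and in both the other partner is a nitrone, its C5 double-bonded to N7 and N7 carrying O2. In that nitrone N7 bears a formal plus charge and O2 a formal minus charge. On the right of each reaction stands one neutral molecule, a five-membered ring running N7, O2, C6, C1, C5 and back to N7. The right-hand side has two bonds that the left-hand side lacks: C5-C1 and O2-C6. C5-N7 drops to a single bond. C1-C6 is a triple bond on the left and a double bond on the right. The formal charges on N7 and O2 are gone. The one group changed is the one on C5. In the 4-chlorophenyl member that carbon carries a 4-chlorophenyl ring, in the methyl member a methyl group. On both sides the group sits directly on C5, an atom whose bonds change: on the left at the carbon end of the nitrone, on the right on the ring carbon between N7 and C1. The chlorine stands further off, across the phenyl ring from the carbon attached to C5.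

Structures are not part of the comparison: reactants and products are those of B3LYP-D3(BJ)/def2-SVP, and so are the harmonic frequencies; for both members the reaction energy is taken between the separate, relaxed molecules of the two sides, right-hand side less left-hand side; lower means more negative or less positive, and a lower member is named only where the two differ by more than 1.0 kcal/mol; the level B3LYP-D3(BJ)/def2-SVP and the gas phase are common to the four reaction energies; a molecule's zero-point-corrected energy takes in, beside the electronic energy, the energy that its harmonic vibrations keep at absolute zero.

The 4-chlorophenyl member's reaction energy in electronic energy amounts to -44.7 kcal/mol, the methyl member's to -49.4 kcal/mol: a difference of 4.7 kcal/mol, and the methyl member lies lower.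

The 4-chlorophenyl member has a reaction energy of -40.6 kcal/mol in the zero-point-corrected energy, the methyl member one of -44.6 kcal/mol: the methyl member is lower in reaction energy by 4.0 kcal/mol.

On paper, the methyl member's reaction forwards and the 4-chlorophenyl member's backwards add up to an exchange, whose energy is the methyl member's reaction energy less the 4-chlorophenyl member's.

As the kind of energy changes, the 4-chlorophenyl member's reaction energy shifts by +4.1 kcal/mol, the methyl member's by +4.8 kcal/mol; that takes the difference from -4.7 kcal/mol to -4.0 kcal/mol: a change of 0.7 kcal/mol.

From 461 reactions of this class 482 pairs were formed and counted: one reaction energy shifts by 3.9 kcal/mol and a pair's difference by 0.2 kcal/mol (median sizes); in eight pairs out of ten the difference changes by 0.4 kcal/mol at most; of 315 pairs with a lower member in electronic energy, that member is still the lower in the zero-point-corrected energy in 305, the other one in none, and the call is too close in 10; this pair is one of the pairs counted for the class.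

For a pair of the class that was not counted, estimate the difference in the zero-point-corrected energy by the one in electronic energy; eight times out of ten the two lie within 0.4 kcal/mol; of the 315 ranked pairs the ranking survives in 305; one reaction energy alone shifts by 3.9 kcal/mol in the median, at least double the 0.2 kcal/mol of a difference; whether the harmonic treatment is right in itself, these counts do not say.

In this pair the difference changes by 0.7 kcal/mol, outside the rule's 0.4 kcal/mol; the ranking is the same both times: the methyl member lies lower in electronic energy and in the zero-point-corrected energy.

How often such an estimate holds was counted on some computed cases of the class; for further cases it may hold less often.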